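The amino ketone `C=C[C:8](=O)[CH2:7][CH:5](C)N` carries its reacting atoms along one chain: C5 bears an amino group, a methyl group and the hydrogen H5, C7 is a methylene carbon between C5 and C8, and C8 is the carbonyl carbon, with a vinyl group as its other substituent. The step as drawn is `C=C[C:8](=O)[CH2:7][CH:5](C)N>>C[C:5](N)=[CH2:7].C=C[CH:8]=O`. The class of this step gathers steps that start from one molecule, drawn from two public data sets and recomputed alike, in each of which, as here, a carbon-hydrogen bond forms, a carbon-carbon bond breaks, a carbon-hydrogen bond breaks and a carbon-carbon single bond becomes a double bond. Membership goes by the changing bonds and by which of them share an atom, not by what else the molecule bears; the largest member has 10 non-hydrogen atoms. Here H5 is the atom that passes from one carbon to another: C5-H5 breaks and C8-H5 forms. C7-C8 breaks, and one molecule becomes two. C5-C7 rises to a double bond. At the saddle point the reacting atoms C5, C7, C8 and H5 form a ring of four atoms. One product is the enamine `[CH2:7]=[C:5](C)N`: new in it is the carbon-carbon double bond, whose C5 end bears the amino and methyl groups and whose C7 end is a terminal methylene. The other product is propenal `C=C[CH:8]=O`, in which C8 now bears the former H5 in place of C7 and has become an aldehyde carbon next to the vinyl group. Geometries from B3LYP-D3(BJ)/def2-SVP; on them electronic energies in the gas phase, barriers from the minimum at the reactant end of the path. This step's barrier is 55.8 kcal/mol at B3LYP-D3(BJ)/def2-SVP and 60.2 kcal/mol at ωB97M-V/def2-TZVP: it moves by +4.4 kcal/mol. Over 309 steps of the class, computed alike, that change has a median of +2.7 kcal/mol; its middle eight tenths run from +0.1 kcal/mol to +5.4 kcal/mol: this step lies inside that span. The barrier at ωB97M-V/def2-TZVP of a next step computed alike is estimated by its barrier at B3LYP-D3(BJ)/def2-SVP with the class's median added, give or take 2.7 kcal/mol: eight of ten or more of the counted steps lay inside. This step's own two misses: 4.4 kcal/mol with nothing added, 1.7 kcal/mol with the median added (58.5 kcal/mol against 60.2 kcal/mol); the second is within the allowance. The 309 steps counted include this step.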